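`[CH2:4]=[S+:3][O-:8].N#C[C:5]#[C:2]C#N`

The ring of five atoms in which the bonds change, C4, S3, O8, C2 and C5, is assembled from two molecules: `[CH2:4]=[S+:3][O-:8].N#C[C:5]#[C:2]C#N>>N#C[C:5]1=[C:2](C#N)[O:8][S:3][CH2:4]1`.

The step drawn here, read from left to right, is a 1,3-dipolar cycloaddition of a sulfine (a thiocarbonyl oxide) to an alkyne.

What are the two molecules on the left? `[CH2:4]=[S+:3][O-:8]` is the sulfine, with a double bond C4-S3, a formal positive charge on S3 and a formal negative charge on O8. `N#C[C:5]#[C:2]C#N` is the alkyne, with a triple bond C5-C2.

What sits at the reacting atoms? C4 is a methylene end and carries two hydrogens. C5 and C2 each carry a cyano group.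

What stands on the right? `N#CC1=C(C#N)OSC1` is a single molecule, a ring of five atoms with no formal charges.

Which bonds are new? Two bonds form: C4-C5 and O8-C2.

Which bonds are gone? No link between two atoms is lost as drawn. C4-S3 drops to a single bond, and C5-C2, a triple bond on the left, is a double bond on the right.

In this class two molecules become one; a single level serves throughout, B3LYP-D3(BJ)/def2-SVP in the gas phase, for geometries and harmonic frequencies too; the two reaction energies told here are taken between the separate, relaxed molecules of the two sides, as the product side's energy less the reactant side's. This step's reaction energy: -61.6 kcal/mol in electronic energy, -57.5 kcal/mol with zero-point energy; the correction is +4.1 kcal/mol. Zero-point energy is what vibrations hold even at absolute zero; one molecule made from two has more vibrations than the two had together. Taking every class together, over 22,029 computed steps in which two molecules become one, none larger than 28 non-hydrogen atoms, the corrections centre on a median of +4.5 kcal/mol, with four in five between +3.4 kcal/mol and +5.6 kcal/mol; for a similar step of a class not counted here: add 4.5 kcal/mol to its electronic reaction energy; margin 1.1 kcal/mol. That margin comes from the classes counted, most of them cycloadditions, and holds less often outside them. Narrowed to this class (679 counted steps) the median correction is +4.3 kcal/mol and four in five fall between +3.8 kcal/mol and +4.8 kcal/mol; this step lies inside that range. The reaction energy with zero-point energy of a further step of this class is estimated by its electronic reaction energy plus 4.3 kcal/mol, the margin being 0.5 kcal/mol, that range's farthest reach from its median; what the margin covers is the correction's spread, not the error of a reaction energy. For this step the count of molecules alone leads to -57.1 kcal/mol, the calculation to -57.5 kcal/mol: a gap of 0.4 kcal/mol, inside the count's margin of 1.1 kcal/mol. By the class's rule the estimate is -61.6 kcal/mol plus 4.3 kcal/mol, or -57.3 kcal/mol: a gap of 0.2 kcal/mol to the computed -57.5 kcal/mol, inside that rule's margin of 0.5 kcal/mol; the nearer estimate is the class's. Oxidised sulfur needs a larger basis than def2-SVP. With the geometries unchanged, a better level, ωB97M-V/def2-TZVP, gives this step an electronic reaction energy of -53.7 kcal/mol.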